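For the step `CC[C:6](C(=O)OC)=[N+:8]=[N-:1].Cl[C:9]#[CH:3]>>CC[C@@:6]1(C(=O)OC)[N:8]=[N:1][CH:3]=[C:9]1Cl`, how far do the barrier and the reaction energy differ from one level of theory to another on the same geometries?

Two bonds have to form, C6-C9 and N1-C3, and none has to break outright. C6-N8 drops to a single bond, and C9-C3, a triple bond as drawn, stands as the ring double bond in the product. C6 keeps the ethyl group and the ester group, C9 keeps the chlorine, and C3 keeps its hydrogen. C6, N8, N1, C3 and C9 make up a five-membered ring in the product.

As drawn, from left to right, this step is a 1,3-dipolar cycloaddition of a diazo compound to an alkyne.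

The saddle point and the minima on both sides were optimised at B3LYP-D3(BJ)/def2-SVP in gas phase, and every other level is a single point on those geometries. At the saddle point the reacting atoms form a ring of five atoms, and the shape is s-trans: the non-reacting carbonyl group on C6 has its oxygen on the side of its bond to C6 away from the double bond C6-N8. How high does this saddle point stand at each level, and what does each change of level do to that number?

Energies are given in electronic energy at B3LYP-D3(BJ)/def2-SVP in the gas phase, unless something else is named, and a barrier is counted from the separated molecules.

Changing the basis set alone comes first: going from B3LYP-D3(BJ)/def2-SVP to B3LYP-D3(BJ)/def2-TZVP//B3LYP-D3(BJ)/def2-SVP, in electronic energy in the gas phase, raises the barrier, counted from the separated molecules, by 3.3 kcal/mol. Both the functional and the basis set change in the next case: going from B3LYP-D3(BJ)/def2-SVP to M06-2X/6-31G(d)//B3LYP-D3(BJ)/def2-SVP, in electronic energy in the gas phase, raises the barrier, counted from the separated molecules, by 2.3 kcal/mol. Staying with that functional and changing its basis set, going from B3LYP-D3(BJ)/def2-SVP to M06-2X/def2-TZVP//B3LYP-D3(BJ)/def2-SVP, in electronic energy in the gas phase, raises the barrier, counted from the separated molecules, by 6.2 kcal/mol. With the basis set held and the functional changed, going from B3LYP-D3(BJ)/def2-SVP to PBE0-D3(BJ)/def2-SVP//B3LYP-D3(BJ)/def2-SVP, in electronic energy in the gas phase, moves the barrier, counted from the separated molecules, by 0.4 kcal/mol, which counts as about the same. The remaining case changes both once again: going from B3LYP-D3(BJ)/def2-SVP to ωB97M-V/def2-TZVP//B3LYP-D3(BJ)/def2-SVP, in electronic energy in the gas phase, raises the barrier, counted from the separated molecules, by 4.1 kcal/mol.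

For this saddle point, keeping the structures of the saddle point and of the minima on both sides as B3LYP-D3(BJ)/def2-SVP gave them, the barrier in electronic energy above the separated molecules in the gas phase is 13.0 kcal/mol at B3LYP-D3(BJ)/def2-SVP, 16.3 kcal/mol at B3LYP-D3(BJ)/def2-TZVP, 15.3 kcal/mol at M06-2X/6-31G(d), 19.2 kcal/mol at M06-2X/def2-TZVP, 12.6 kcal/mol at PBE0-D3(BJ)/def2-SVP and 17.1 kcal/mol at ωB97M-V/def2-TZVP.

Now the reaction energies, in the same order of levels. The level of the optimisation yields a reaction energy of -51.0 kcal/mol at B3LYP-D3(BJ)/def2-SVP in the gas phase, in electronic energy, between the separate, relaxed molecules of the two sides. The first single point has a reaction energy of -44.8 kcal/mol at B3LYP-D3(BJ)/def2-TZVP//B3LYP-D3(BJ)/def2-SVP in the gas phase, in electronic energy, between the separate, relaxed molecules of the two sides. Next comes a reaction energy of -56.6 kcal/mol at M06-2X/6-31G(d)//B3LYP-D3(BJ)/def2-SVP in the gas phase, in electronic energy, between the separate, relaxed molecules of the two sides. The third single point has a reaction energy of -47.4 kcal/mol at M06-2X/def2-TZVP//B3LYP-D3(BJ)/def2-SVP in the gas phase, in electronic energy, between the separate, relaxed molecules of the two sides. The series goes on with a reaction energy of -59.0 kcal/mol at PBE0-D3(BJ)/def2-SVP//B3LYP-D3(BJ)/def2-SVP in the gas phase, in electronic energy, between the separate, relaxed molecules of the two sides. It closes with a reaction energy of -53.5 kcal/mol at ωB97M-V/def2-TZVP//B3LYP-D3(BJ)/def2-SVP in the gas phase, in electronic energy, between the separate, relaxed molecules of the two sides.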